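`Cl/[CH:8]=[CH:7]\[CH:9]=[CH2:5].O=C1C=C(F)C(=O)[CH:1]=[CH:2]1`

At the saddle point the reacting atoms C1, C2, C5, C9, C7 and C8 form a ring of six, and every bond that changes in this step lies in that ring. The case is the addition of the chlorinated diene `Cl/[CH:8]=[CH:7]\[CH:9]=[CH2:5]` to the fluorinated quinone `O=C1C=C(F)C(=O)[CH:1]=[CH:2]1`, which gives the bicyclic product `O=C1C=C(F)C(=O)[C@@H:1]2[C@H:8](Cl)[CH:7]=[CH:9][CH2:5][C@H:2]12`. Read from the drawn structures, two bonds form: C5-C2 forms at the methylene end of the diene, and C8-C1 forms at the carbon that carries chlorine. Within the diene, C5-C9 drops to a single bond, C7-C8 drops to a single bond, and C9-C7 rises to a double bond. In the quinone it is the double bond without fluorine that reacts, and C2-C1 drops to a single bond. The fluorine-bearing double bond and both carbonyl groups appear unchanged in the product. The transition state located for this path is the exo one.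

The saddle point and the minima on both sides were optimised at B3LYP-D3(BJ)/def2-SVP in the gas phase; each further level enters as a single-point evaluation on those structures. Two questions are open for a reader who meets such a barrier in a paper. How high is the barrier at the level of the geometry itself? By how much does the number differ at each of the other levels?

As a convention for what comes next, energies are given in electronic energy at B3LYP-D3(BJ)/def2-SVP in the gas phase, unless something else is named, and a barrier is counted from the separated molecules. For the approach of the two molecules to the saddle point the calculation finds a barrier of 14.4 kcal/mol in electronic energy above the separated molecules at B3LYP-D3(BJ)/def2-SVP in the gas phase. The step as a whole comes with a -43.1 kcal/mol reaction energy in electronic energy between the separate, relaxed molecules of the two sides at B3LYP-D3(BJ)/def2-SVP in the gas phase.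

The second level keeps the name of the density functional and exchanges the basis set. It yields a barrier of 15.3 kcal/mol in electronic energy above the separated molecules at B3LYP-D3(BJ)/6-31G(d)//B3LYP-D3(BJ)/def2-SVP in the gas phase, and beside it stands a -41.2 kcal/mol reaction energy in electronic energy between the separate, relaxed molecules of the two sides at B3LYP-D3(BJ)/6-31G(d)//B3LYP-D3(BJ)/def2-SVP in the gas phase. Set against the level of the geometry, in electronic energy in the gas phase, the change from B3LYP-D3(BJ)/def2-SVP to B3LYP-D3(BJ)/6-31G(d)//B3LYP-D3(BJ)/def2-SVP moves the barrier, counted from the separated molecules, by 0.9 kcal/mol, which counts as about the same.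

The third level differs in both parts of its name. Here the computed values are a barrier of 21.3 kcal/mol in electronic energy above the separated molecules at M06-2X/def2-TZVP//B3LYP-D3(BJ)/def2-SVP in the gas phase and a -40.4 kcal/mol reaction energy in electronic energy between the separate, relaxed molecules of the two sides at M06-2X/def2-TZVP//B3LYP-D3(BJ)/def2-SVP in the gas phase. For this one saddle point, in electronic energy in the gas phase, the change from B3LYP-D3(BJ)/def2-SVP to M06-2X/def2-TZVP//B3LYP-D3(BJ)/def2-SVP raises the barrier, counted from the separated molecules, by 7.0 kcal/mol.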